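`[cH:10]1[cH:8][cH:3][n:7][n:6][cH:9]1.C/[CH:5]=[CH:4]/C>>C[C@H:5]1[C@@H:3]2[CH:8]=[CH:10][C@@H:9]([N:6]=[N:7]2)[C@@H:4]1C`

`[cH:10]1[cH:8][cH:3][n:7][n:6][cH:9]1.C/[CH:5]=[CH:4]/Sc1ccccc1>>C[C@@H:5]1[C@H:3]2[CH:8]=[CH:10][C@H:9]([N:6]=[N:7]2)[C@H:4]1Sc1ccccc1`

Each of the two reactions drawn here, read from left to right, is a Diels-Alder reaction of an azine with an alkene or allene.

What stays the same in both reactions is the azine, pyridazine, a six-membered ring with two adjacent nitrogen atoms. Going round the ring, the atoms run C3, C8, C10, C9, N6, N7. The two reacting ring atoms are C3 and C9, the carbons bonded to nitrogen, and they stand opposite each other across the ring. The partner in each case is an alkene with its double bond between C5 and C4, drawn trans, and C5 carries a methyl group in both. Two bonds form: C3-C5 and C9-C4. C5-C4 drops to a single bond. Within the ring, C3-N7, N6-C9, C8-C3 and C10-C9 drop to single bonds, while N7-N6 and C10-C8 each rise to a double bond. No bond breaks as drawn, and both nitrogen atoms stay in the molecule. The one group that is changed stands on C4: a methyl group in the methyl member, and in the phenylthio member a phenyl ring attached through sulfur. It is bonded directly to a reacting atom, the one that forms C9-C4. Each product is a bicyclic azo compound with C3 and C9 as bridgeheads, linked by three two-atom bridges: N7-N6, C10-C8 and C5-C4. The varied group remains on C4, in the saturated bridge.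

All barriers here are electronic energies in the gas phase; gaps of 1.0 kcal/mol or less are left uncalled; the geometries come from B3LYP-D3(BJ)/def2-SVP for both levels; the zero of both barriers is the separated molecules. At B3LYP/def2-SVP one finds a barrier of 34.7 kcal/mol for the methyl member and of 36.5 kcal/mol for the phenylthio member, a gap of 1.8 kcal/mol with the methyl member as the lower. The barriers at B3LYP-D3(BJ)/def2-SVP are 24.2 kcal/mol for the methyl member and 23.4 kcal/mol for the phenylthio member; at 0.8 kcal/mol apart the two are too close to call. Set against B3LYP/def2-SVP, B3LYP-D3(BJ)/def2-SVP moves the methyl member's barrier by -10.5 kcal/mol and the phenylthio member's by -13.1 kcal/mol; the gap between the two, counted as the phenylthio member's barrier less the methyl member's, changes from +1.8 kcal/mol to -0.8 kcal/mol, by 2.6 kcal/mol. Across 319 counted pairs of 277 reactions in this class, the median size of a barrier's move is 10.9 kcal/mol, that of a gap's move 0.9 kcal/mol; 2.1 kcal/mol or less is the move of eight gaps in ten; of the 210 pairs whose gap is called at B3LYP/def2-SVP, the order at B3LYP-D3(BJ)/def2-SVP is the same in 143, the reverse in 3 and too close to call in 64; this pair is one of those counted. As for a further pair of this class, the gap at B3LYP-D3(BJ)/def2-SVP is estimated as the gap at B3LYP/def2-SVP, plus or minus 2.1 kcal/mol in eight cases of ten; against a gap's 0.9 kcal/mol, a barrier's own median move is 10.9 kcal/mol: twice as much or more; the 2.1 kcal/mol comes from the spread of the gaps' moves and says nothing of the error of either level. Here the gap moves by 2.6 kcal/mol, which is beyond the allowance of 2.1 kcal/mol; the methyl member has the lower barrier at B3LYP/def2-SVP; at B3LYP-D3(BJ)/def2-SVP the two are too close to call.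

How often such an estimate holds was counted on some computed cases of the class; for further cases it may hold less often.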